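Look at the two molecules and begin with what hangs on the atoms that react. Here is the reaction as drawn, with its labels: `O=[C:2]=[CH:1]F.O=[C:5]=[CH:6]Br>>O=[C:2]1[C@@H:1](F)[C:5](=O)[C@H:6]1Br`. What sits on C1? One fluorine and one hydrogen. Its neighbour, joined to it by a double bond, is C2, the central carbon of a ketene, which carries a doubly bonded oxygen. What sits on C6? One bromine and one hydrogen. Its neighbour C5 is again a ketene carbon with a doubly bonded oxygen of its own. The left side therefore holds two molecules of one build, `O=C=CF` and `O=C=CBr`, and they differ in a single atom: fluorine in one, bromine in the other.

The step drawn here, read from left to right, is a [2+2] cycloaddition of two ketenes to a cyclobutane-1,3-dione.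

Which bonds have to form? Read them off the labels. C1-C5 forms, joining the fluorine-bearing carbon to the ketene carbon of the other molecule. C2-C6 forms, joining the ketene carbon C2 to the bromine-bearing carbon. That makes two new bonds, and no bond breaks outright. What becomes of the carbon-carbon double bonds? C1-C2 drops to a single bond. C6-C5 drops to a single bond as well. The carbon-oxygen double bonds stand as drawn on both sides, and so do the bonds to fluorine, bromine and hydrogen.

Now turn to the right side. The product `O=[C:5]1[C@H:1](F)[C:2](=O)[C@@H:6]1Br` has a four-membered ring. Walk round it: from C2 to C1, on to C5, on to C6 and back to C2. What does each of these atoms bear now? C2 and C5 are carbonyl carbons, and they alternate with the two halogen-bearing carbons. C1 keeps its fluorine and its hydrogen, and it stands between the carbonyl carbons C2 and C5. C6 keeps its bromine and its hydrogen, and it stands between the same two carbonyl carbons. Count the neighbours and you see the change: C1 and C6 each start with three and end with four, while C2 and C5 each start with two and end with three. C1 and C6 are also the two stereocentres of the product as drawn. Keep your eye on four bonds: C1-C5, C2-C6, C1-C2 and C6-C5.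

Counted from the complex of the two partners, the energies are electronic, at B3LYP-D3(BJ)/def2-SVP in the gas phase; how far a bond has come is measured by the share made of its change in Wiberg bond order from end to end of the path. The step has a barrier of 11.7 kcal/mol and a reaction energy of -32.1 kcal/mol. The saddle point has C1-C5 at 1.93 Å (bond order 0.42) and C2-C6 at 2.87 Å (bond order 0.09). At the saddle point the two forming bonds have come 28% of their way on the mean; its class, 68 steps computed alike, has a median of 39%, with eight of ten from 29% to 47%: this step lies at the lower edge of that span. These steps split at their median reaction energy, -27.8 kcal/mol: the more downhill half has its saddle points at a median of 33%, the other half at 43%: in this class the bonds have come less far at the saddle points of the more downhill steps; this step is of the more downhill half. Three classes, computed alike and ordered by their median reaction energies, each with that median and, behind it, the median of how far the bonds have come at its saddle points: 405 steps of the kind a 1,3-dipolar cycloaddition of a sulfine (a thiocarbonyl oxide) to an alkyne: -57.5 kcal/mol, 30%; this step's own class, 68 steps: -27.8 kcal/mol, 39%; 42 steps of the kind a Chugaev elimination: +2.6 kcal/mol, 45%. Over the steps of this step's class the bond in C1-C5's place is the further along at the saddle point in 99 of every 100, the one in C2-C6's place in 1; in 0 the two are level or no call can be made; in this step C1-C5 is the further along. At the more reliable ωB97M-V/def2-TZVP the median reaction energy for the 1,3-dipolar cycloaddition of a sulfine to an alkyne would be about -50 kcal/mol in place of -57.5 kcal/mol.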